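`[F:3][C:1][F:4].CC(C)(C1OCCO1)[C:5]#[CH:8]`

Before you do anything else, look at what sits on the reacting atoms. C1 carries two fluorines, F3 and F4, and nothing besides. C8 is one end of the triple bond and carries a single hydrogen. C5, at the other end, is joined to a quaternary carbon, and that carbon bears two methyl groups and a dioxolane ring. Here is the step as drawn: `[F:3][C:1][F:4].CC(C)(C1OCCO1)[C:5]#[CH:8]>>CC(C)(C1OCCO1)[C:5]1=[CH:8][C@:1]1([F:3])[F:4]`. The step drawn here, read from left to right, is an addition of a singlet carbene to an alkyne (a cyclopropene forms). On the left you have two separate molecules; on the right you have one, with C1, C5 and C8 joined in a ring. Two bonds form, C1-C8 and C1-C5, and C8-C5 stands as a double bond on the right. C1 keeps both fluorines, C8 keeps its hydrogen, and C5 keeps its quaternary neighbour. No bond of the dioxolane ring is drawn as changing.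

What would you expect from these structures alone? The forecaster reasoned that the lone pairs of the two fluorines would stabilize the carbene and make it a sluggish partner. It expected the barrier to be raised by some distortion of the carbene and a partial loss of the triple bond. It thought that the quaternary group on C5 would steer C1 toward the exposed C8, with C1-C8 changing first and C1-C5 closing afterwards. The forecaster expected both bonds to form through a single saddle point with no intermediate, in one stage. It concluded that a strongly exothermic step of this kind should have an early transition state.

Now take the path from the reactant end, and note how the numbers are counted: barriers are counted from the complex of the two partners; unless something else is named they are given in electronic energy, in the gas phase, at B3LYP-D3(BJ)/def2-SVP. By bond order is meant the Wiberg bond order in the IAO basis. For C1 and its neighbours C5 and C8, 26% into the stretch of the path in which the bonds change, the electronic energy at B3LYP-D3(BJ)/def2-SVP in the gas phase stands at 7.5 kcal/mol above the complex of the two partners; C1-C8 is 2.66 Å long (bond order 0.16), C1-C5 is 2.27 Å long (0.17).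

Where does the transition state lie? The transition state lies at 43% of the stretch of the path in which the bonds change. The blind forecast that the transition state would be early holds: judged by how far the bond changes have come at the transition state, 37% on average (under 40% early, over 60% late), the transition state is early; the per cent of the stretch says where it lies on the way, which is another measure.

And how high is the climb? The calculation gives a barrier in electronic energy above the complex of the two partners at ωB97M-V/def2-TZVP//B3LYP-D3(BJ)/def2-SVP in the gas phase that comes to 14.8 kcal/mol. Beside it stands a barrier in electronic energy above the complex of the two partners at B3LYP-D3(BJ)/def2-SVP in the gas phase that comes to 9.7 kcal/mol. The blind forecast of 15.0 kcal/mol for the barrier in electronic energy above the complex of the two partners at B3LYP-D3(BJ)/def2-SVP in the gas phase came out 5.3 kcal/mol too high.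

Do C1-C8 and C1-C5 change together or one after the other? C1-C8 is half changed at 54% of the stretch of the path in which the bonds change, and C1-C5 is half changed at 48% of that stretch. The blind forecast that C1-C8 would change before C1-C5 along the path is one that the numbers lean against: they put C1-C5 ahead, though not by enough on every measure for a firm call. As to the shape of the path, the forecast that the path would run in one stage holds: along the path the bonds change in one stage.

Keep your eye on C1-C8 and C1-C5 for one more point: 98% into the stretch of the path in which the bonds change, the electronic energy at B3LYP-D3(BJ)/def2-SVP in the gas phase stands at 23.6 kcal/mol below the complex of the two partners; C1-C8 is 1.72 Å long (bond order 0.87), C1-C5 is 1.42 Å long (1.05). The point at 98% of that stretch is not the path's end: its energy stands 29.8 kcal/mol above the minimum at the product end of the path. The step has a -53.4 kcal/mol reaction energy in electronic energy between the minima at the two ends of the path at B3LYP-D3(BJ)/def2-SVP in the gas phase.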